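Notes for later. Start at the reactant end of the path, with two separate molecules on the page: the azomethine ylide `C/[N+:8]([CH2-:1])=[CH:2]\[C:9](C)=O` and the alkyne `Br[C:7]#[CH:6]`. In the ylide, N8 carries a methyl group and a formal plus charge, C1 is a methylene end with a formal minus charge, and C2 carries one hydrogen and the acetyl group through C9. In the alkyne, C7 bears the bromine and C6 the hydrogen, with a triple bond between them. The product is `C[N:8]1[CH2:1][CH:6]=[C:7](Br)[C@@H:2]1[C:9](C)=O`, a five-membered ring with one nitrogen in it.

As drawn, from left to right, this step is a 1,3-dipolar cycloaddition of an azomethine ylide to an alkyne.

Reading the labels, two bonds form: C2-C7 and C1-C6. C1 and C2 are the two carbons on either side of N8, and C6 and C7 are the two alkyne carbons, so each end of the ylide is joined to one alkyne carbon and the ring closes through N8. C7-C6 is drawn triple in the alkyne and double in the ring, and N8-C2 is drawn double in the ylide and single in the ring. The bromine stays on C7 and the acetyl group stays on C2. C9 carries a methyl group and the carbonyl oxygen, and neither of these gains a new bond in the drawing.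

Conventions for these notes: by bond order is meant the Wiberg bond order in the IAO basis. What follows is electronic energy at B3LYP-D3(BJ)/def2-SVP in the gas phase wherever nothing else is named, with each barrier counted from the complex of the two partners.

Take a point on the climb: how far apart are C2 and C7, and C1 and C6? 25% of the way along the stretch of the path in which the bonds change the electronic energy at B3LYP-D3(BJ)/def2-SVP in the gas phase lies 5.8 kcal/mol above the complex of the two partners; C2-C7 measures 2.60 Å (bond order 0.17), C1-C6 measures 2.42 Å (0.21).

Where does the transition state lie? The transition state comes at 26% of the stretch of the path in which the bonds change.

How high is the barrier? The climb comes out as a barrier of 5.9 kcal/mol at B3LYP-D3(BJ)/def2-SVP in the gas phase, in electronic energy, above the complex of the two partners. Beside it stands a barrier of 8.0 kcal/mol at ωB97M-V/def2-TZVP//B3LYP-D3(BJ)/def2-SVP in the gas phase, in electronic energy, above the complex of the two partners.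

Judged by how far the bond changes have come at the transition state, 19% on average (under 40% early, over 60% late), the transition state is early; the per cent of the stretch says where it lies on the way, which is another measure. Along the path the bonds change in one stage.

The transition state has the s-cis shape: the non-reacting carbonyl group on C2 has its oxygen on the same side of its bond to C2 as the double bond from C2 to N8.

Where do C2-C7 and C1-C6 stand at the next point along? 50% of the way along the stretch of the path in which the bonds change the electronic energy at B3LYP-D3(BJ)/def2-SVP in the gas phase lies 3.1 kcal/mol below the complex of the two partners; C2-C7 measures 2.30 Å (bond order 0.44), C1-C6 measures 2.05 Å (0.59). At 50% of that stretch the path is not yet at its end: the energy there lies 67.5 kcal/mol above the minimum at the product end of the path. The whole step has a -70.6 kcal/mol reaction energy at B3LYP-D3(BJ)/def2-SVP in the gas phase, in electronic energy, between the minima at the two ends of the path.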